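I start with the drawing: `C[Se:6]c1cccnc1.C[C:5](=[O:9])[O:3][OH:4]>>C[Se@@:6](c1cccnc1)=[O:4].C[C:5]([OH:9])=[O:3]`. Se6 carries a methyl group and a pyridine ring, and it has no oxygen on the left. The peroxide unit sits on the other partner. O4 carries H4 and is bonded to O3. O3 is bonded to C5, and C5 carries a methyl group and a double bond to O9. The step drawn here, read from left to right, is an oxidation of a selenide to the selenoxide by a peracid.

Now I go through the bonds as drawn. Se6-O4 forms, and O4-O3 breaks. H4 has to move too: O4-H4 breaks and H4-O9 forms. C5-O9 drops to a single bond, and O3-C5 rises to a double bond. On the right, Se6 is double bonded to O4, and O9 carries the former H4.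

The saddle point and the minima on both sides were optimised at B3LYP-D3(BJ)/def2-SVP. Every other level here is a single point on those geometries. So I have three questions. How high is the barrier at the level of the optimisation? What do the other two levels give for this saddle point? How far does each of them stand from that first barrier?

I fix the convention before any number: unless something else is named, an energy here is an electronic energy at B3LYP-D3(BJ)/def2-SVP in the gas phase and a barrier is counted from the complex of the two partners. For the level of the optimisation, the calculation finds a 13.2 kcal/mol barrier in electronic energy above the complex of the two partners at B3LYP-D3(BJ)/def2-SVP in the gas phase. Next I change the basis set alone, and this single point yields an 11.7 kcal/mol barrier in electronic energy above the complex of the two partners at B3LYP-D3(BJ)/6-31G(d)//B3LYP-D3(BJ)/def2-SVP in the gas phase. Then I change the functional and the basis set, and the saddle point carries a 21.1 kcal/mol barrier in electronic energy above the complex of the two partners at ωB97M-V/def2-TZVP//B3LYP-D3(BJ)/def2-SVP in the gas phase.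

What separates the two minima? I take the levels in the same order. The optimisation level has a reaction energy that comes to -31.8 kcal/mol in electronic energy between the minima at the two ends of the path at B3LYP-D3(BJ)/def2-SVP in the gas phase. The basis set change brings a reaction energy that comes to -29.4 kcal/mol in electronic energy between the minima at the two ends of the path at B3LYP-D3(BJ)/6-31G(d)//B3LYP-D3(BJ)/def2-SVP in the gas phase. The last single point brings a reaction energy that comes to -35.7 kcal/mol in electronic energy between the minima at the two ends of the path at ωB97M-V/def2-TZVP//B3LYP-D3(BJ)/def2-SVP in the gas phase.

Now I set the barriers side by side, one level at a time. For the basis set change, from B3LYP-D3(BJ)/def2-SVP to B3LYP-D3(BJ)/6-31G(d)//B3LYP-D3(BJ)/def2-SVP the barrier, counted from the complex of the two partners, falls by 1.5 kcal/mol; both barriers are in electronic energy in the gas phase. For the last level, from B3LYP-D3(BJ)/def2-SVP to ωB97M-V/def2-TZVP//B3LYP-D3(BJ)/def2-SVP the barrier, counted from the complex of the two partners, rises by 7.9 kcal/mol; both barriers are in electronic energy in the gas phase.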